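Start with what sits on the reacting atoms in `[CH:7]#[N+:8][O-:6].C[C:9](C(F)(F)F)=[O:1]>>C[C@@:9]1(C(F)(F)F)[O:6][N:8]=[CH:7][O:1]1`. The step drawn here, read from left to right, is a 1,3-dipolar cycloaddition of a nitrile oxide to a carbonyl group.

Take the left-hand molecule, `[CH:7]#[N+:8][O-:6]`. What does C7 carry? One hydrogen, and a triple bond to N8. N8 is drawn with a positive formal charge and O6, bonded to it, with a negative one; these three atoms make a chain with one hydrogen as its sole substituent. Now the partner, `C[C:9](C(F)(F)F)=[O:1]`. What stands on C9? A methyl group, a trifluoromethyl group, and O1 by a double bond. O1 carries nothing further.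

Which atoms meet? Each end of the chain meets one atom of the carbonyl group. C7-O1 forms and O6-C9 forms, two new bonds, both between carbon and oxygen. O6, the negatively charged end, is the atom that bonds to C9, and the carbon at the other end of the chain bonds to O1. Which atom gets no new partner? N8, in the middle of the chain, bonded to C7 and O6 on both sides of the arrow. And the multiple bonds? C7-N8 drops to a double bond, and O1-C9 drops to a single bond. At the saddle point the reacting atoms form a ring of five atoms.

What is new in `C[C@@:9]1(C(F)(F)F)[O:6][N:8]=[CH:7][O:1]1`? A ring of five atoms, closed by the two new bonds, and drawn with the formal charges gone. C7 now bears O1 beside its hydrogen, and C9 now bears O1 and O6 beside its methyl and trifluoromethyl groups.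

Barriers from the separated molecules, in electronic energy, in the gas phase, on geometries optimised at B3LYP-D3(BJ)/def2-SVP. This step's barrier reads 10.3 kcal/mol at B3LYP-D3(BJ)/def2-SVP and 13.3 kcal/mol at B3LYP-D3(BJ)/def2-TZVP, a move by +3.0 kcal/mol. In its class, 47 steps computed alike, the same change comes to +2.7 kcal/mol in the median and to between +1.5 kcal/mol and +3.6 kcal/mol in eight of ten: this step lies inside that span. In eight of ten or more of these steps the class's median, added to the barrier at B3LYP-D3(BJ)/def2-SVP, gave the barrier at B3LYP-D3(BJ)/def2-TZVP to within 1.2 kcal/mol: on a next step of the class computed alike allow for that much. For this step too the sum came within the allowance: 13.0 kcal/mol, 0.3 kcal/mol from its barrier at B3LYP-D3(BJ)/def2-TZVP; without the median added the miss is 3.0 kcal/mol; this step is one of the 47 steps counted.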